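Start with the groups on the reacting atoms, as drawn in `[NH:2]=[CH2:3].CC[C:8](O)([OH:4])[CH2:7]N>>CC[C:8](O)=[O:4].N[CH2:7][CH2:3][NH2:2]`. Two molecules stand on the left. `[CH2:3]=[NH:2]` is methanimine: N2 carries one hydrogen, C3 carries two, and a double bond joins them. `CC[C:8](O)([OH:4])[CH2:7]N` has a carbon, C8, that bears two hydroxyl groups. What else does C8 bear? An ethyl group and the methylene carbon C7, and C7 in turn carries an amino group. One of the two hydroxyl groups is the reacting one: O4 with its hydrogen H4. The other hydroxyl group and the ethyl group stay on C8 through the step, and the amino group stays on C7.

A class means here the same pattern of bonds that form, break or change their order, between the same elements; its members are steps of two public data sets, computed anew.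

What has to happen, then? Read the two sides against each other. Two bonds form and two break. C3-C7 forms, joining the methylene carbon that carries the amino group to the imine carbon. N2-H4 forms, and its hydrogen comes from the oxygen: H4-O4 breaks. C7-C8 breaks as well, and that separates the carbon bearing the amino group from the carbon bearing the oxygens. Two further bonds change their order: C8-O4 rises to a double bond and C3-N2 drops to a single bond. Which atoms take part? C3, C7, C8, O4, H4 and N2, and at the saddle point these reacting atoms form a ring of six atoms. What do you get? Two new molecules: `CC[C:8](=[O:4])O`, propanoic acid, in which C8 bears a doubly bound O4, and `N[CH2:7][CH2:3][NH2:2]`, ethylenediamine, a two-carbon chain with an amino group at each end, in which N2 now bears the former H4.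

Electronic energies in the gas phase, barriers from the separated molecules; both levels on geometries from B3LYP-D3(BJ)/def2-SVP.

At B3LYP/def2-SVP this step's barrier is 53.1 kcal/mol, at B3LYP-D3(BJ)/def2-SVP 46.4 kcal/mol: a move by -6.7 kcal/mol.

The class's own record, 130 steps computed alike: a median move of -6.7 kcal/mol, eight of ten from -8.1 kcal/mol to -5.5 kcal/mol: this step lies inside that span.

For a next step of this class computed alike: add the class's median to the barrier at B3LYP/def2-SVP and allow for 1.4 kcal/mol: in eight of ten or more of these steps the sum lay that near the barrier at B3LYP-D3(BJ)/def2-SVP.

For this step the sum is 46.4 kcal/mol and the barrier at B3LYP-D3(BJ)/def2-SVP 46.4 kcal/mol: 0.0 kcal/mol apart, within the allowance; taken as it is, the barrier at B3LYP/def2-SVP misses that at B3LYP-D3(BJ)/def2-SVP by 6.7 kcal/mol; this step is one of the 130 steps counted.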